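Two bonds have to be made in `CC[c:1]1o[cH:3][cH:7][cH:6]1.FC(F)C[CH:4]=[O:2]>>CC[C@:1]12O[C@H:3]([CH:7]=[CH:6]1)[C@H:4](CC(F)F)[O:2]2`: C3-C4 and C1-O2. No bond is drawn as breaking outright. Around the two new bonds the double bonds shuffle: C4-O2 drops to a single bond, C3-C7 drops to a single bond, C6-C1 drops to a single bond, and C7-C6 rises to a double bond. The ring carbon C1 bears the ethyl group and ends up with two oxygens on it, the old ring oxygen and O2. The aldehyde carbon C4 brings a two-carbon chain with two fluorines at its end.

The step drawn here, read from left to right, is a hetero-Diels-Alder reaction of a diene with a heterodienophile. At the transition state the reacting atoms form a ring of six atoms, and the arrangement is endo.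

Anyone planning this step wants a plain answer. How high is the climb to that saddle point? Does one figure serve, or does the figure move with the kind of energy, the method and the solvent?

To fix the terms, here the level is ωB97M-V/def2-TZVP//B3LYP-D3(BJ)/def2-SVP in the gas phase, energies are told in electronic energy and a barrier is measured from the separated molecules, save where something else is named. The calculation gives a 20.9 kcal/mol barrier at ωB97M-V/def2-TZVP//B3LYP-D3(BJ)/def2-SVP in the gas phase, in electronic energy, above the separated molecules.

Zero-point energy is the next thing to bring in, and with it the step carries a 22.8 kcal/mol barrier at ωB97M-V/def2-TZVP//B3LYP-D3(BJ)/def2-SVP in the gas phase, in electronic energy with zero-point energy, above the separated molecules. For enthalpy the step shows a 22.0 kcal/mol barrier at ωB97M-V/def2-TZVP//B3LYP-D3(BJ)/def2-SVP in the gas phase, in enthalpy, above the separated molecules. Free energy is the next kind, and there the same saddle point carries a 36.2 kcal/mol barrier at ωB97M-V/def2-TZVP//B3LYP-D3(BJ)/def2-SVP in the gas phase, in free energy (harmonic, 1 atm), above the separated molecules.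

The treatment of low modes after Grimme gives each vibration an entropy between that of a harmonic oscillator and that of a free rotor, closer to the rotor the softer the vibration, while zero-point energy and enthalpy stay harmonic. Treated that way, the step has a 37.0 kcal/mol barrier at ωB97M-V/def2-TZVP//B3LYP-D3(BJ)/def2-SVP in the gas phase, in free energy (low modes after Grimme, 1 atm), above the separated molecules.

The standard state is the last switch among the kinds of energy. Change it, and the harmonic treatment gives a 34.3 kcal/mol barrier at ωB97M-V/def2-TZVP//B3LYP-D3(BJ)/def2-SVP in the gas phase, in free energy (harmonic, 1 M), above the separated molecules. The low-mode treatment at that standard state comes to a 35.1 kcal/mol barrier at ωB97M-V/def2-TZVP//B3LYP-D3(BJ)/def2-SVP in the gas phase, in free energy (low modes after Grimme, 1 M), above the separated molecules.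

Next comes the method used for the energy. Keeping the structures of the saddle point and of the minima on both sides as B3LYP-D3(BJ)/def2-SVP gave them, the barrier in electronic energy above the separated molecules in the gas phase is 18.4 kcal/mol at B3LYP-D3(BJ)/def2-SVP, 24.6 kcal/mol at B3LYP/6-31G(d), 21.5 kcal/mol at ωB97X-D/6-311+G(d,p), 19.9 kcal/mol at ωB97X-D/def2-SVP and 20.9 kcal/mol at ωB97M-V/def2-TZVP.

How far does each method sit from the one that made the geometries? Taking them one at a time, set against B3LYP-D3(BJ)/def2-SVP, B3LYP/6-31G(d)//B3LYP-D3(BJ)/def2-SVP raises the barrier, counted from the separated molecules, by 6.2 kcal/mol; both barriers are in electronic energy in the gas phase. Next, set against B3LYP-D3(BJ)/def2-SVP, ωB97X-D/6-311+G(d,p)//B3LYP-D3(BJ)/def2-SVP raises the barrier, counted from the separated molecules, by 3.1 kcal/mol; both barriers are in electronic energy in the gas phase. Then, set against B3LYP-D3(BJ)/def2-SVP, ωB97X-D/def2-SVP//B3LYP-D3(BJ)/def2-SVP raises the barrier, counted from the separated molecules, by 1.5 kcal/mol; both barriers are in electronic energy in the gas phase.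

What does a surrounding solvent do to the step? The barrier, counted from the separated molecules, rises by 1.7 kcal/mol on the way from the gas phase into a conductor-like polarizable continuum model of acetonitrile, at B3LYP-D3(BJ)/def2-SVP, in electronic energy. With a second model of that solvent, the barrier, counted from the separated molecules, rises by 1.8 kcal/mol on the way from the gas phase into the SMD (solvation model based on density) continuum model of acetonitrile, at B3LYP-D3(BJ)/def2-SVP, in electronic energy. For the other solvent on hand, the barrier, counted from the separated molecules, moves by 0.9 kcal/mol on the way from the gas phase into a conductor-like polarizable continuum model of toluene, at B3LYP-D3(BJ)/def2-SVP, in electronic energy: the two values count as about the same.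

The step ends with a 4.5 kcal/mol reaction energy at ωB97M-V/def2-TZVP//B3LYP-D3(BJ)/def2-SVP in the gas phase, in electronic energy, between the minima at the two ends of the path. The step also carries a 10.5 kcal/mol reaction energy at B3LYP-D3(BJ)/def2-SVP in the gas phase, in electronic energy, between the minima at the two ends of the path.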